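`O=S(=O)(c1ccccc1)[CH:4]=[N+:2]=[N-:3].N#C[C:6]#[C:7]C#N`

The bonds to make are C4-C6 and N3-C7, and the drawing that carries them is `O=S(=O)(c1ccccc1)[CH:4]=[N+:2]=[N-:3].N#C[C:6]#[C:7]C#N>>N#C[C:6]1=[C:7](C#N)[N:3]=[N:2][C@H:4]1S(=O)(=O)c1ccccc1`. As drawn, from left to right, this step is a 1,3-dipolar cycloaddition of a diazo compound to an alkyne.

Two molecules stand on the left-hand side. One is phenylsulfonyl diazomethane. Its carbon C4 carries one hydrogen and the phenylsulfonyl group, and a double bond joins it to N2. N2 bears a formal positive charge, and the end nitrogen N3 bears a formal negative charge. The other molecule is dicyanoacetylene, in which a triple bond joins the alkyne carbons C6 and C7, and each of these two carbons carries a cyano group.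

One molecule stands on the right-hand side: a five-membered ring with no formal charges. Going round it, C4 is joined to N2, N2 to N3 by a double bond, N3 to C7, C7 to C6 by a double bond, and C6 back to C4. C4-N2 drops to a single bond. C6-C7, a triple bond on the left, is a double bond on the right. Nothing has to be broken outright, and no atom leaves.

In the ring, C4 has four different neighbours: hydrogen, the phenylsulfonyl group, N2 and C6. The drawing gives this carbon a defined handedness. The cyano group on C6 stands next to the carbon with the sulfonyl group, and the cyano group on C7 stands next to the ring nitrogen N3.

Only the level of the energy changes: the geometries are those of B3LYP-D3(BJ)/def2-SVP; each reaction energy is taken between the separate, relaxed molecules of the two sides; the energies are electronic, in the gas phase. For this step the calculation gives a reaction energy of -47.2 kcal/mol at M06-2X/def2-TZVP and of -53.1 kcal/mol at ωB97M-V/def2-TZVP; that is a shift of -5.9 kcal/mol. In this class, with 479 steps counted, shifts run from -6.2 kcal/mol to -4.4 kcal/mol in eight cases of ten, with a median of -5.3 kcal/mol; among those counted, this step lies inside that span. Given a further step of the class, take 5.3 kcal/mol off the value at M06-2X/def2-TZVP, and the result estimates its reaction energy at ωB97M-V/def2-TZVP, with a margin of 0.9 kcal/mol (how far the span above reaches from its median); what the margin covers is the shift's spread among the counted steps, not the error of either level. For this step the rule yields -47.2 kcal/mol less 5.3 kcal/mol, that is -52.5 kcal/mol; at ωB97M-V/def2-TZVP the calculation gives -53.1 kcal/mol; the difference, 0.6 kcal/mol, is inside the margin.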